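On seeing `[Cl:4][c:6]1c(cc(c(-c2ccc(cc2Cl)Cl)n1)-c1ccc(cc1)Cl)C(NCCC)=O.[n-:9]1nccc1>>c1(cc(Cl)c(-c2n[c:6](c(cc2-c2ccc(cc2)Cl)C(NCCC)=O)-[n:9]2nccc2)cc1)Cl.[Cl-:4]`, the forecaster reasoned that C6 would be activated by the ring nitrogen beside it and by the neighbouring carboxamide. The forecaster expected both of these to take up negative charge as the ring gave up its character at the attacked carbon.

The change drawn is an attack of an anionic nucleophile at an aromatic carbon that bears a halogen.

How high should the barrier be? The forecaster judged the delocalized pyrazolide a rather weak nucleophile and chloride a decent leaving group. The forecaster reasoned that a bare azolide anion would bind tightly to the acidic amide hydrogen. That binding should stabilize the reactant side, and it would have to be reorganized for attack at C6. The forecaster thought that the second pyrazole nitrogen could keep part of that contact, which would give partial compensation. From this balance the forecaster inferred a figure for the barrier.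

What should the two changing bonds look like at the saddle point? The forecaster pictured a ring carbon close to tetrahedral there. It reasoned that the addition would govern the barrier. It expected a fairly advanced C6-N9 bond that would remain above the length of a finished one. It expected C6-Cl4 to be stretched only moderately from its length in the reactant.

Now the calculation. Both energies and geometries were taken from the neural network potential OrbMol v2. In what follows, the measure is gas-phase free energy (298 K and 1 atm, Grimme's treatment of low modes), from the partners' complex, if nothing else is said.

How do the two sides of the step compare in energy? The step as drawn carries a -22.5 kcal/mol reaction energy between the path's two minima, the products lying together as one complex.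

And how high is the saddle point? The calculation arrives at a barrier that comes to 21.1 kcal/mol. The blind forecast of 17.0 kcal/mol for the barrier was 4.1 kcal/mol too low. A single initial conformer lies behind the barrier.

Where does the charge go? GFN2-xTB gave the Wiberg bond orders and the charges. The substrate has taken up charge at the saddle point, and the pyrazolide has given up charge at the saddle point.

What of the new bond to nitrogen? The optimised saddle point shows C6-N9 with a bond order of 0.42 in the transition state. The product carries C6-N9 of length 1.41 Å at the path's product end, and the saddle point carries C6-N9 at 1.95 Å at the transition state. The forecast of 1.85 Å for C6-N9 was 0.10 Å too short.

What of the bond to the leaving chlorine? The computed saddle point shows C6-Cl4 with a bond order of 0.91. The reactant carries a C6-Cl4 distance of 1.74 Å at the reactant end, and the saddle point carries a C6-Cl4 separation of 1.79 Å at the transition state. The guess of 2.05 Å for C6-Cl4 lay 0.26 Å too long. The potential was trained to match ωB97M-V/def2-TZVPD. To match DFT on steps of this kind, the energy of the saddle point was lowered by three tenths of a kcal/mol.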